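Let us begin at the board with the frontier orbitals of the two molecules in this reaction: `CC(C)/[CH:8]=[S+:4]/[O-:2].CS[C:7](C)=[CH2:9]>>CS[C@:7]1(C)[C@H:8](C(C)C)[S:4][O:2][CH2:9]1`. The step drawn here, read from left to right, is a 1,3-dipolar cycloaddition of a sulfine (a thiocarbonyl oxide) to an alkene. This sulfine has two forms, and this step starts from the one with the larger group on carbon across from the oxygen; its barrier and reaction energy count from that form alone. Of the two molecules, partner A is `CC(C)/[CH:8]=[S+:4]/[O-:2]`, which bears O2, S4 and C8, and partner B is `[CH2:9]=[C:7](C)SC`, which bears C7 and C9. Before we quote any energy, we fix our terms: the setting, unless another is named: electronic energy, ωB97M-V/def2-TZVP//B3LYP-D3(BJ)/def2-SVP, the gas phase, with a barrier measured from the separated molecules.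

On the left of the board we write the HOMO of partner A at -6.7 eV at B3LYP-D3(BJ)/def2-SVP and the LUMO of partner A at -1.9 eV at B3LYP-D3(BJ)/def2-SVP. On the right we write the HOMO of partner B at -5.8 eV at B3LYP-D3(BJ)/def2-SVP and the LUMO of partner B at 0.4 eV at B3LYP-D3(BJ)/def2-SVP. Which pairing of a filled orbital with an empty one has the smaller gap? We compare the two pairings directly: the gap from the HOMO of partner A to the LUMO of partner B at B3LYP-D3(BJ)/def2-SVP, 7.1 eV, is larger than the gap from the HOMO of partner B to the LUMO of partner A at B3LYP-D3(BJ)/def2-SVP, 3.9 eV.

Now we look at the drawn bonds. C8 carries an isopropyl group and a hydrogen, and it is double-bonded to S4, which holds O2. C7 carries a methyl group and a methylthio group, and C9 is the methylene end of the alkene. C8-C7 and O2-C9 are the new bonds, and they close a five-membered ring of C7, C8, S4, O2 and C9. C8-S4 drops to a single bond, and C7-C9 drops to a single bond.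

What do we want to know at the saddle point? How long are the new bonds there, how far has each come, and does one of them run ahead? The calculation locates the exo transition state, with the reacting atoms in a ring of five. Endo and exo go by the alkene's methyl group here, and not by its thioether group. This saddle point has a single imaginary frequency of 486i cm-1. Its geometry shows 2.26 Å for C8-C7 and 2.03 Å for O2-C9 at the transition state. Against these we set a C8-C7 distance of 1.56 Å at the product end of the path and an O2-C9 distance of 1.41 Å.

Now we turn to bond orders, and a word on terms: by bond order is meant the Wiberg bond order in the IAO basis, by charge the IAO charge, at B3LYP-D3(BJ)/def2-SVP. For the new bonds, the bond order of C8-C7 at the transition state, 0.37, and that of O2-C9, 0.40, are about the same. The two double bonds of the drawing stand at a C8-S4 bond order of 1.29 at the transition state and a C7-C9 bond order of 1.44. Next we ask about progress. The two forming bonds have made 40% of their change in bond order on average, and at the transition state, O2-C9 and C8-C7 are about equally far along. Where on the path does this point lie? The saddle point is early, and along the path the bonds change in one stage.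

How high is the barrier? The calculation arrives at a barrier of 25.4 kcal/mol in electronic energy above the separated molecules at ωB97M-V/def2-TZVP//B3LYP-D3(BJ)/def2-SVP in the gas phase. What does it cost to bend each partner into shape? Here we change the level, and the electronic distortion energy of partner A at B3LYP-D3(BJ)/def2-SVP in the gas phase, 15.6 kcal/mol, is larger than that of partner B, 11.9 kcal/mol. On that accounting, the 15.6 kcal/mol of electronic energy to distort partner A, the 11.9 kcal/mol of electronic energy to distort partner B and the electronic interaction energy of -15.1 kcal/mol between them add up to the barrier of 12.4 kcal/mol in electronic energy above the separated molecules at B3LYP-D3(BJ)/def2-SVP in the gas phase.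

Where does the step end? We close the board with a reaction energy of -29.2 kcal/mol in electronic energy between the separate, relaxed molecules of the two sides at ωB97M-V/def2-TZVP//B3LYP-D3(BJ)/def2-SVP in the gas phase.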